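`[H]/[N:3]=[CH:7]/OCCO`

Look at the bonds that have to change. N3-H7 forms, and C7-H7 breaks. That is the whole step: H7 leaves C7 and lands on the neighbouring atom N3. Here is the starting molecule with its labels, `[H]/[N:3]=[CH:7]/OCCO`, and here is what it becomes, `OCC[O+]=[C-:7][NH2:3]`.

What do you read off the drawings? In the starting molecule C7 carries H7, a double bond to N3 and an oxygen that leads on to the hydroxyethyl chain. In the product N3 holds two hydrogens, C7 is drawn with a negative formal charge, and the oxygen next to it is drawn with a positive one. The chain and its hydroxyl group are drawn alike on both sides of the arrow.

Which atoms take part at the saddle point? Only N3, C7 and H7, and there the reacting atoms form a ring of three atoms.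

Now you need an energy, and an energy always belongs to a level. Here is the convention for what comes next: the level is B3LYP-D3(BJ)/def2-SVP in the gas phase and the energies are given in electronic energy, unless something else is named; a barrier is counted from the minimum at the reactant end of the path.

How high is the barrier at the level of the geometries? And what do the other levels give as single points on the saddle point and the minima on both sides? As the calculation has it, with the saddle point and the minima on both sides kept as optimised at B3LYP-D3(BJ)/def2-SVP, the barrier in electronic energy above the minimum at the reactant end of the path in the gas phase comes to 84.6 kcal/mol at B3LYP-D3(BJ)/def2-SVP, 84.4 kcal/mol at B3LYP/def2-SVP and 82.3 kcal/mol at ωB97M-V/def2-TZVP.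

What about the energy of the step from end to end? At the geometries' own level the computed value is a 37.2 kcal/mol reaction energy in electronic energy between the minima at the two ends of the path at B3LYP-D3(BJ)/def2-SVP in the gas phase. Leaving out the dispersion term yields a 37.0 kcal/mol reaction energy in electronic energy between the minima at the two ends of the path at B3LYP/def2-SVP//B3LYP-D3(BJ)/def2-SVP in the gas phase. The third level gives a 34.1 kcal/mol reaction energy in electronic energy between the minima at the two ends of the path at ωB97M-V/def2-TZVP//B3LYP-D3(BJ)/def2-SVP in the gas phase.

Now set the barriers against the geometries' own level, in the same order. How far does the dispersion term matter for this saddle point? The answer is that at B3LYP-D3(BJ)/def2-SVP, in electronic energy, the D3(BJ) dispersion term moves the barrier, counted from the minimum at the reactant end of the path, by 0.2 kcal/mol, which counts as about the same. And the change of level? For this step, going from B3LYP-D3(BJ)/def2-SVP to ωB97M-V/def2-TZVP//B3LYP-D3(BJ)/def2-SVP, in electronic energy in the gas phase, lowers the barrier, counted from the minimum at the reactant end of the path, by 2.3 kcal/mol.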